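I begin where the forecaster began, with the drawing: `COC(=O)[C:1]#[N+:6][O-:4].COC(=O)[C:5]#[C:7]C(F)(F)F>>COC(=O)[c:1]1[n:6][o:4][c:7](C(F)(F)F)[c:5]1C(=O)OC`. As drawn, from left to right, this step is a 1,3-dipolar cycloaddition of a nitrile oxide to an alkyne. I sort the atoms: partner A is `COC(=O)[C:1]#[N+:6][O-:4]`, which bears C1, O4 and N6, and partner B is `COC(=O)[C:5]#[C:7]C(F)(F)F`, which bears C5 and C7.

I read the drawing. C1 carries an ester group and is triple-bonded to N6, and N6 carries O4. C5 carries an ester group, C7 carries a trifluoromethyl group, and a triple bond joins those two carbons. Two new bonds are needed: C1-C5 forms and O4-C7 forms. The product ring holds five atoms: C1, N6, O4, C7 and C5. That much I commit to from the structures alone.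

Now the forecast. The forecaster reasoned that no bond in either partner would break outright. It reasoned that each triple bond would only give up one pi component. The forecaster concluded that the step should be strongly exothermic, so the transition state should be early, with both new bonds still long.

Then the barrier. The forecaster argued that the ester group on C1 would drain electron density from the dipole. It expected the ester group and the trifluoromethyl group on the alkyne to make that partner electron-poor as well. Two electron-poor partners should be mismatched, and the main orbital interaction should be weakened. Against that, the forecaster judged nitrile oxides to be reactive dipoles that are cheap to bend. The forecaster assumed an entropy loss from the complex, and it concluded with one figure for the free-energy barrier.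

Then the geometry. The forecaster expected C1-C5 to be the shorter of the two forming bonds. It reasoned that the nitrile oxide carbon should be the better acceptor, and, mistakenly, that carbon-carbon equilibrium distances should be shorter, though they are in fact longer than comparable carbon-oxygen ones. It expected O4-C7 to stay the longer one.

I turn to the computed path. What follows is free energy (harmonic, 1 M) at ωB97M-V/def2-TZVP on geometries from B3LYP-D3(BJ)/def2-SVP in the gas phase, with each barrier counted from the complex of the two partners, wherever nothing else is named. The path has a single stage.

I go to the saddle point and take the carbon-carbon contact. The optimised structure has a C1-C5 distance of 2.26 Å at the transition state. The forecast of 2.20 Å for C1-C5 is 0.06 Å shorter than the calculated value and counts as a hit.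

Next I take the oxygen end. The same structure shows an O4-C7 distance of 2.29 Å. The forecast of 2.35 Å for O4-C7 is 0.06 Å longer than the calculated value and counts as a hit.

I compare these with where the two bonds are heading. The finished ring has a C1-C5 distance of 1.43 Å at the product end of the path and an O4-C7 distance of 1.34 Å.

Now a second gauge. By bond order is meant the Wiberg bond order in the IAO basis, by charge the IAO charge, at B3LYP-D3(BJ)/def2-SVP. The saddle point carries a C1-C5 bond order of 0.24 at the transition state and an O4-C7 bond order of 0.20. The bonds of the two partners stand at an N6-O4 bond order of 1.49, a C1-N6 bond order of 2.09 and a C5-C7 bond order of 2.52. C1-C5 has covered 20% of the way to its product bond order, and O4-C7 has covered 17% of the way to its product bond order. I also note a synchronicity of 0.91 at the transition state. On average the two forming bonds stand at 19% of their change in bond order at the transition state. The blind forecast that the transition state would be early holds: this is an early transition state.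

Now I ask what it costs to reach this structure. The electronic distortion energy of partner B at B3LYP-D3(BJ)/def2-SVP in the gas phase, 6.9 kcal/mol, is smaller than that of partner A, 15.9 kcal/mol. Beside these costs stands an electronic interaction energy of -16.9 kcal/mol between the two distorted partners at the transition state at B3LYP-D3(BJ)/def2-SVP in the gas phase.

I look at the far end of the path. There the calculation has a -77.0 kcal/mol reaction energy between the minima at the two ends of the path, in free energy (harmonic, 1 M) at ωB97M-V/def2-TZVP//B3LYP-D3(BJ)/def2-SVP in the gas phase.

One question remains: how high is the climb from the complex? Keeping the structures of the saddle point and of the minima on both sides as B3LYP-D3(BJ)/def2-SVP gave them, the barrier in free energy (harmonic, 1 M) above the complex of the two partners in the gas phase is 16.4 kcal/mol at B3LYP-D3(BJ)/def2-SVP, 14.7 kcal/mol at B3LYP-D3(BJ)/6-31G(d), 16.4 kcal/mol at B3LYP-D3(BJ)/def2-TZVP, 18.5 kcal/mol at ωB97X-D/def2-SVP and 17.1 kcal/mol at ωB97M-V/def2-TZVP. The blind forecast of 20.0 kcal/mol for the barrier in free energy (harmonic, 1 M) above the complex of the two partners at ωB97M-V/def2-TZVP//B3LYP-D3(BJ)/def2-SVP in the gas phase lies 2.9 kcal/mol over the calculated value.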